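Bonds to keep straight in `COc1ccc([B@H-:1](C)[N+:7](C)=[CH2:8])cc1>>COc1ccc([B:1](C)[N:7](C)[CH3:8])cc1`: H1-C8 forms and B1-H1 breaks. Reading the left side: B1 carries a methyl group, H1 and the methoxy-bearing benzene ring, it is also bonded to N7, and it has a formal minus charge. N7 carries a methyl group and a formal plus charge, and its double bond goes to the methylene end C8. On the right both formal charges are gone, B1 has three neighbours, and C8 is a methyl group on N7 that now holds the former H1. C8-N7 drops to a single bond. As drawn, from left to right, this step is a hydride shift from boron to carbon in the Lewis adduct of a borane and an imine. The step starts from the Lewis adduct of the borane and the imine, and the B-N bond stays; the saddle point and the path are computed here for that adduct alone, in the gas phase.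

Open points for later me: how high is the barrier on the way of H1 from B1 to C8? What is the energy of the product against the reactant? And how far do those two numbers differ from level to level on one set of structures?

About those structures: the saddle point and the minima on both sides were optimised at B3LYP-D3(BJ)/def2-SVP, and each other level below is a single point on them. For the baseline, here the level is B3LYP-D3(BJ)/def2-SVP in the gas phase, energies are told in electronic energy and a barrier is measured from the reactant at its lowest located minimum, save where something else is named. The calculation puts the way of H1 from B1 to C8 at a barrier that comes to 29.6 kcal/mol above the reactant at its lowest located minimum, in electronic energy at B3LYP-D3(BJ)/def2-SVP in the gas phase. Going from reactant to product, the step has a -33.1 kcal/mol reaction energy between the reactant and the product, each at its lowest located minimum, in electronic energy at B3LYP-D3(BJ)/def2-SVP in the gas phase.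

Now one basis set after another, with the structures kept. The next single point swaps the basis set and returns a barrier that comes to 29.5 kcal/mol above the reactant at its lowest located minimum, in electronic energy at B3LYP-D3(BJ)/6-31G(d)//B3LYP-D3(BJ)/def2-SVP in the gas phase. Its figure for the whole step is a -32.4 kcal/mol reaction energy between the reactant and the product, each at its lowest located minimum, in electronic energy at B3LYP-D3(BJ)/6-31G(d)//B3LYP-D3(BJ)/def2-SVP in the gas phase. How far is that barrier from the baseline? With B3LYP-D3(BJ)/def2-SVP as the reference, B3LYP-D3(BJ)/6-31G(d)//B3LYP-D3(BJ)/def2-SVP moves the barrier, counted from the reactant at its lowest located minimum, by no more than 0.1 kcal/mol, in electronic energy in the gas phase: the two values count as about the same.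

Another basis set on the same structures brings a barrier that comes to 29.8 kcal/mol above the reactant at its lowest located minimum, in electronic energy at B3LYP-D3(BJ)/def2-TZVP//B3LYP-D3(BJ)/def2-SVP in the gas phase. For the two ends of the step it brings a -31.9 kcal/mol reaction energy between the reactant and the product, each at its lowest located minimum, in electronic energy at B3LYP-D3(BJ)/def2-TZVP//B3LYP-D3(BJ)/def2-SVP in the gas phase. Same question for the barrier. With B3LYP-D3(BJ)/def2-SVP as the reference, B3LYP-D3(BJ)/def2-TZVP//B3LYP-D3(BJ)/def2-SVP moves the barrier, counted from the reactant at its lowest located minimum, by no more than 0.2 kcal/mol, in electronic energy in the gas phase: the two values count as about the same.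

The last single point changes functional and basis set at once and arrives at a barrier that comes to 29.2 kcal/mol above the reactant at its lowest located minimum, in electronic energy at ωB97X-D/6-311+G(d,p)//B3LYP-D3(BJ)/def2-SVP in the gas phase. Reactant to product, it has a -33.7 kcal/mol reaction energy between the reactant and the product, each at its lowest located minimum, in electronic energy at ωB97X-D/6-311+G(d,p)//B3LYP-D3(BJ)/def2-SVP in the gas phase. Once more, the distance from the baseline. With B3LYP-D3(BJ)/def2-SVP as the reference, ωB97X-D/6-311+G(d,p)//B3LYP-D3(BJ)/def2-SVP moves the barrier, counted from the reactant at its lowest located minimum, by no more than 0.4 kcal/mol, in electronic energy in the gas phase: the two values count as about the same.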